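`C=[C:3](C)[C:5](=O)[OH:7]`

Bonds to make and bonds to break, at C3, H7, C5 and O7: that is our business in `C=[C:3](C)[C:5](=O)[OH:7]>>C=[CH:3]C.O=[C:5]=[O:7]`. Sorted by what happens to the bonds, this step stands with steps that start from one molecule, from two public data sets, recomputed at one level, in which likewise a carbon-hydrogen bond forms, a carbon-carbon bond breaks, a hydrogen-oxygen bond breaks and a carbon-oxygen single bond becomes a double bond. In the steps of one class the same bonds change and the same ones share an atom; the members have at most 10 non-hydrogen atoms.

What is the molecule on the left? You are looking at methacrylic acid. C3 is an alkene carbon: a double bond joins it to a methylene end, and it also carries a methyl group and C5. C5 is the carboxyl carbon, with a doubly bonded oxygen and a singly bonded O7, and O7 carries H7. Where does H7 go? The arrow takes it from O7 to C3: the O7-H7 bond breaks and the C3-H7 bond forms. What does C3 give up in exchange? It gives up C5: the C5-C3 bond breaks. And what becomes of O7, stripped of H7? Its bond to C5, C5-O7, rises to a double bond. At the saddle point the reacting atoms C3, C5, O7 and H7 form a ring of four atoms. What comes out on the right? You get two molecules: propene, in which C3 now bears the former H7 in the place of C5, and carbon dioxide, in which C5 bears two double bonds to oxygen.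

The two barriers are taken from the minimum at the reactant end of the path; one level serves throughout, B3LYP-D3(BJ)/def2-SVP, for geometries and harmonic frequencies too; free energies are for an ideal gas at 1 atm, 298.15 K; in this class one molecule passes through the saddle point. A free energy of activation holds more than the electronic barrier: the changes in zero-point energy and thermal enthalpy, and the entropy change times minus the temperature. The electronic barrier of this step, 63.0 kcal/mol, becomes 58.1 kcal/mol in free energy: the correction amounts to -4.9 kcal/mol. By itself the entropy term is -0.3 kcal/mol: on one molecule's way to the saddle point, translation and nearly all rotation stay as they were. The class is counted over 191 steps: their median correction is -5.2 kcal/mol, and four in five of them fall between -6.4 kcal/mol and -3.9 kcal/mol; the step told here lies inside that range. To estimate a further step of this class, take 5.2 kcal/mol off its electronic barrier and expect to be within 1.3 kcal/mol, as for at least four in five counted steps. Tried on this step: 63.0 kcal/mol with 5.2 kcal/mol taken off comes to 57.8 kcal/mol; the calculation gives 58.1 kcal/mol: 0.3 kcal/mol off, inside the margin.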